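Both reactions start from the same six-membered ring ester, with a methoxy group on one end of the ring double bond, and both end the same way: carbon dioxide leaves and an open diene stays behind. Drawn with labels on the reacting atoms, the 4-pyridyl case runs `CO[C:9]1=[C:4](c2ccncc2)[CH2:3][C:1](=O)[O:2][CH2:7]1>>CO[C:9]([C:4](c1ccncc1)=[CH2:3])=[CH2:7].O=[C:1]=[O:2]`. The trimethylsiloxy partner carries the same ring and the same labels: `CO[C:9]1=[C:4](O[Si](C)(C)C)[CH2:3][C:1](=O)[O:2][CH2:7]1`.

Reading the drawing, the methoxy group stands on C9 in both. C3-C1 breaks and C7-O2 breaks, and the ring opens at these two places. C1 leaves with O2 and its carbonyl oxygen as carbon dioxide. C3-C4 rises to a double bond, C9-C7 rises to a double bond, O2-C1 rises to a double bond, and C4-C9 drops to a single bond.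

One thing differs: the group on C4. One member has a 4-pyridyl group there, bonded through a ring carbon. The other has a trimethylsiloxy group, bonded through oxygen. C4 is an end of neither breaking bond, but it sits on two of the bonds that change order, and it is the neighbour of C3, one end of C3-C1. C7, one end of C7-O2, is reached from C4 through C9.

What does swapping the group do to the barrier? What happens at C3-C1, right beside the group, and what at C7-O2?

The barriers come up for a start. Barriers are counted from the reactant at its lowest located minimum; unless something else is named they are given in electronic energy, in the gas phase, at ωB97M-V/def2-TZVP//B3LYP-D3(BJ)/def2-SVP. From the trimethylsiloxy member to the 4-pyridyl member the barrier in electronic energy above the reactant at its lowest located minimum at ωB97M-V/def2-TZVP//B3LYP-D3(BJ)/def2-SVP in the gas phase goes up by 7.5 kcal/mol, from 36.6 kcal/mol to 44.1 kcal/mol.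

Now the two transition states, one bond at a time. The bond beside the changed group is C3-C1. The optimised structures have C3-C1 at 1.69 Å at the transition state of the 4-pyridyl member and C3-C1 at 1.66 Å at the transition state of the trimethylsiloxy member. Next comes the bond reached through C9, where C7-O2 at the transition state of the trimethylsiloxy member, 2.15 Å, is shorter than that bond at the transition state of the 4-pyridyl member, 2.20 Å.

For progress, a chemist turns from lengths to bond orders. Bond orders are Wiberg bond orders in the IAO basis, at B3LYP-D3(BJ)/def2-SVP. Which breaking bond has moved on more with the 4-pyridyl group on C4? C7-O2 is further along than C3-C1 at the transition state of the 4-pyridyl member. And with the trimethylsiloxy group there? C7-O2 is further along than C3-C1 at the transition state of the trimethylsiloxy member.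

How far have the two bonds come between them? The mean share of their change in bond order that the two breaking bonds have made at the transition state of the trimethylsiloxy member, 45%, and that at the transition state of the 4-pyridyl member, 49%, are about the same. How evenly do they go? The synchronicity at the transition state of the trimethylsiloxy member, 0.48, is smaller than that at the transition state of the 4-pyridyl member, 0.56. Where on the path does the saddle point stand? The transition state is central in both members.

And where does the step end, once the carbon dioxide has gone and the diene stands free? The reaction energy in electronic energy between the separate, relaxed molecules of the two sides at ωB97M-V/def2-TZVP//B3LYP-D3(BJ)/def2-SVP in the gas phase for the trimethylsiloxy member, -3.7 kcal/mol, and that for the 4-pyridyl member, -3.2 kcal/mol, are about the same.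

A last look at the pair of barriers: the barrier in electronic energy above the reactant at its lowest located minimum at B3LYP-D3(BJ)/def2-SVP in the gas phase for the 4-pyridyl member, 38.0 kcal/mol, is higher than that for the trimethylsiloxy member, 30.8 kcal/mol.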